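`[H]/N=[C:6](\N)[C:7](N)(N)[C-:8]=[NH2+:4]`

An imino group and an amino group sit on C6 and two amino groups sit on C7 in the reactant of `[H]/N=[C:6](\N)[C:7](N)(N)[C-:8]=[NH2+:4]>>[H]/N=[C:6](\N)[C:8]([NH2:4])=[C:7](N)N`. The class of this step gathers steps that start from one molecule, drawn from a public data set and recomputed alike, in each of which, as here, a carbon-carbon bond forms, a carbon-carbon bond breaks, a carbon-carbon single bond becomes a double bond and a carbon-nitrogen double bond becomes a single bond. In the steps of one class the same bonds change and the same ones share an atom; the members have at most 10 non-hydrogen atoms. The reactant is an open chain of three carbons, C6, C7 and C8, none of which bears a hydrogen. C7 is the saturated centre of the chain, with four single bonds to non-hydrogen atoms: two to its amino nitrogens, one to C6 and one to C8. C8 is the end of the chain; it carries a formal negative charge and is doubly bonded to N4, which carries a formal positive charge and two hydrogens. The two charges cancel, and the molecule as a whole is neutral. In the step, C6 changes its partner from C7 to C8: the C8-C6 bond forms and the C7-C6 bond breaks, while C8-N4 drops to a single bond and C8-C7 rises to a double bond. At the saddle point C6, C7 and C8 form a three-membered ring, and N4 lies outside it. The product carries no formal charges: C8 now bears N4 as an amino group, and C6 is bonded to C8. Barriers from the minimum at the reactant end of the path, in electronic energy, in the gas phase, on geometries optimised at B3LYP-D3(BJ)/def2-SVP. This step's barrier is 20.1 kcal/mol at B3LYP-D3(BJ)/def2-SVP and 23.2 kcal/mol at ωB97M-V/def2-TZVP: it moves by +3.1 kcal/mol. The class's own record, 137 steps computed alike: a median move of +3.5 kcal/mol, eight of ten from +1.8 kcal/mol to +5.4 kcal/mol: this step lies inside that span. Take the barrier at B3LYP-D3(BJ)/def2-SVP of a next step computed alike and add the median of its class; the barrier at ωB97M-V/def2-TZVP should lie within 1.9 kcal/mol of that: in the class itself that held for eight of ten or more of the steps. If nothing is added, this step's barrier at B3LYP-D3(BJ)/def2-SVP is 3.1 kcal/mol off the one at ωB97M-V/def2-TZVP; once the median is added the distance is 0.4 kcal/mol (the sum: 23.6 kcal/mol): within the allowance. This step is one of the 137 steps counted.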